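Where on the way from reactants to product does the saddle point of this step lie, and how high does it stand? Here is the reaction as drawn: `CC[C:6]#[N+:2][CH2-:3].C[C:1]#[C:4]c1cccc(Cl)c1>>CC[C:6]1=[N:2][CH2:3][C:1](C)=[C:4]1c1cccc(Cl)c1`.

The step drawn here, read from left to right, is a 1,3-dipolar cycloaddition of a nitrile ylide to an alkyne.

Partner A is `[CH2-:3][N+:2]#[C:6]CC`, which bears N2, C3 and C6, and partner B is `C[C:1]#[C:4]c1cccc(Cl)c1`, which bears C1 and C4.

Now read the drawing with me. In partner A, C6 carries an ethyl group and is triple-bonded to N2, which bears the formal positive charge. N2 is joined to C3, a methylene end with the formal negative charge. In partner B, a triple bond joins C1, which carries a methyl group, to C4, which carries a chlorophenyl ring.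

What has to happen? Two bonds form, C6-C4 and C3-C1. The product is a five-membered ring with one nitrogen in it. Nothing breaks as drawn, and C4-C1 and C6-N2 each go from a triple bond to a double bond. That leaves you with open questions. How long are the new bonds at the saddle point? Which of them has come further? Which partner gives electrons?

Start with the geometry. The optimised structure at the saddle point has C6-C4 at 2.47 Å and C3-C1 at 2.47 Å at the transition state. For scale, the product has C6-C4 measuring 1.49 Å at the product end of the path and C3-C1 measuring 1.51 Å.

Lengths alone give you only part of the answer, so turn to bonding. By bond order is meant the Wiberg bond order in the IAO basis, by charge the IAO charge, at B3LYP-D3(BJ)/def2-SVP. Which new bond has come further? The bond order of C6-C4 at the transition state, 0.16, is smaller than that of C3-C1, 0.22. In the bonds already present, you find a bond order of 2.53 for C4-C1 at the transition state and a bond order of 1.41 for C3-N2. How far have the new bonds come as a pair? On average the two forming bonds stand at 18% of their change in bond order. And where on the path does that put you? The saddle point is early.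

Which way do the electrons go? Partner A has given up 0.16 e of charge at the transition state, and partner B has taken up 0.16 e of charge at the transition state. Is the path broken by an intermediate? The path has a single stage.

Now for the height. Unless something else is named, barriers are counted from the separated molecules and given in free energy (low modes after Grimme, 1 M), in the gas phase, at ωB97M-V/def2-TZVP//B3LYP-D3(BJ)/def2-SVP. The calculation puts the step at a barrier of 21.0 kcal/mol at ωB97M-V/def2-TZVP//B3LYP-D3(BJ)/def2-SVP in the gas phase, in free energy (low modes after Grimme, 1 M), above the separated molecules.

What does it take to bend each partner into shape? The electronic distortion energy of partner B at B3LYP-D3(BJ)/def2-SVP in the gas phase, 7.1 kcal/mol, is smaller than that of partner A, 11.4 kcal/mol. Here the bookkeeping runs in electronic energy: the 11.4 kcal/mol of electronic energy to distort partner A, the 7.1 kcal/mol of electronic energy to distort partner B and the electronic interaction energy of -12.9 kcal/mol between them add up to the barrier of 5.6 kcal/mol in electronic energy above the separated molecules at B3LYP-D3(BJ)/def2-SVP in the gas phase.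

And where does the step end? It closes with a -76.3 kcal/mol reaction energy at ωB97M-V/def2-TZVP//B3LYP-D3(BJ)/def2-SVP in the gas phase, in free energy (low modes after Grimme, 1 M), between the separate, relaxed molecules of the two sides.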